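Every bond stays in place on both sides of this step, and one drawing serves for start and end: `C1[C@H](c2ccc(Cl)cc2)C[C@@H]1[N:5](Cc1ccc(c(c1)Cl)Br)[CH:3]1[CH2:4][CH2:2][NH:1][CH2:6][CH2:8]1`. A student asks: what does it cost this ring to leave its chair? Read the moving part first. The ring runs C8-C6-N1-C2-C4-C3 and is joined back by the bond C3-C8. N5 sits on C3 and carries a benzyl arm with bromine and chlorine on its ring, plus a cyclobutyl arm that ends in a chlorophenyl group. The motion is a piperidine ring passing out of its chair. The answer comes in two stages, a forecast from the drawing alone and then the calculation. A neural network potential named OrbMol v2 yielded geometries and energies. H1 on N1 is axial and N5 on C3 is axial in the starting chair. A chair with an axial group need not be the lower of the ring's two chairs.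

The forecaster, seeing only the drawing and the motion, judged that the ring began in its poorer chair, with the tertiary amino group pressing on the axial hydrogens of C2 and C6 across the ring face. It allowed that N5 could rotate its lone pair inward, yet reasoned that the benzyl and cyclobutyl arms still crowded the ring and left real strain that an equatorial placement would avoid. It then started from the barrier of the plain carbon ring, which it took to come mainly from eclipsing along the carbon-carbon bonds, and decided that N1 trimmed that torsional cost a little, having fewer eclipsing partners and shorter bonds. The axial H1 added almost nothing, and the motion near N1 looked easy. As the ring flattened around the C3 end, it reasoned, the axial N5 tilted outward and released part of the diaxial strain before the saddle, which put the barrier somewhat below that of the parent ring. The chlorophenyl and bromochlorobenzyl groups were remote and were expected only to follow along, with small dispersion effects. On those grounds it committed to one figure for the barrier.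

Now the calculation. The measure is gas-phase electronic energy, from the starting form, except where stated. The step from the chair to the saddle point costs a barrier of 5.8 kcal/mol in electronic energy. The barrier comes from one starting conformer. On the barrier in electronic energy the forecaster named 8.6 kcal/mol, which is 2.8 kcal/mol too high. The calculation behind that verdict rests on a trained model. The potential was built to copy ωB97M-V/def2-TZVPD. Adding thermal terms at the chair and the saddle point gives a barrier of 6.0 kcal/mol in free energy at 298 K, low modes treated after Grimme.

Now follow the ring itself from start to end. From the chair the ring goes over to a twist-boat. Two readings track the journey, the first for the whole ring and the second for the three bonds that meet at N1, namely N1-H1, N1-C2 and N1-C6. The ring's puckering amplitude moves from 0.49 Å through 0.55 Å in the transition state to 0.77 Å. The sum of the three bond angles at N1 moves from about 330° through 331° at the saddle to about 335°. Finally, compare the two ends of the step. End minus start is 0.2 kcal/mol in electronic energy, too little to call one the lower. The free energy of the step at 298 K comes to -0.1 kcal/mol. That answers the student for this one step. The step ends short of the other chair, which was not computed.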